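Student: How high is the barrier when the ylide closes a ring with bromoacetylene, and what do the two new bonds look like at the transition state?

Let me start with someone who tried to answer that from the drawings alone. The forecaster could see the two molecules, the product, and which bonds change; it saw no energy, no length and no charge from any calculation. For the names, partner A is `[CH2-:7]/[N+:4](C)=[CH:9]/C#N`, which bears N4, C7 and C9, and partner B is `[CH:5]#[C:2]Br`, which bears C2 and C5. In the drawn structures N4 carries the formal positive charge and a methyl group, C7 is a methylene end with the formal negative charge, and C9 bears the cyano group. On the other molecule the bromine sits on C2, and C5 carries the hydrogen. C9-C2 forms and C7-C5 forms, so a five-membered ring closes, as the product `CN1CC=C(Br)[C@@H]1C#N` shows.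

From this the forecaster reasoned that the two ends of the ylide would differ. It thought that the cyano group would draw electron density away from C9, so that C7 should be the more reactive end. The forecaster judged that the bromine would polarise the triple bond, and that C5 should be the better partner for C7. It therefore expected a tighter C7-C5 contact and a more open C9-C2 contact at the transition state. The forecaster argued that trading two pi bonds for two sigma bonds should release much energy, so the transition state was expected to be early. For the barrier, the forecaster thought that the cyano group would stabilise the ylide and that the alkyne would lack strong activation, so it expected a value in the middle range.

Now to the optimised saddle point, geometry before energy. On the cyano-bearing side, the structure has C9-C2 measuring 2.53 Å at the transition state. The forecast of 2.50 Å for C9-C2 is 0.03 Å shorter than the calculated value and counts as a hit. At the methylene end the same structure has C7-C5 measuring 2.47 Å. For this second contact, the forecast of 2.28 Å for C7-C5 is 0.19 Å shorter than the calculated value.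

How far have the bonds come? A word on definitions: charges are IAO charges and bond orders are Wiberg bond orders in the IAO basis, at B3LYP-D3(BJ)/def2-SVP. By that count, C9-C2 has made 17% of its change in bond order at the transition state, and C7-C5 has made 20% of its change in bond order. As to where the saddle point lies along the path, the blind forecast that the transition state would be early holds: the transition state is early.

The energy is what you asked about at the outset. As a convention, energies are given in electronic energy at ωB97M-V/def2-TZVP//B3LYP-D3(BJ)/def2-SVP in the gas phase, unless something else is named, and a barrier is counted from the separated molecules. The climb comes out as a barrier of 2.1 kcal/mol in electronic energy above the separated molecules at ωB97M-V/def2-TZVP//B3LYP-D3(BJ)/def2-SVP in the gas phase. Set against that number, the blind forecast of 14.0 kcal/mol for the barrier in electronic energy above the separated molecules at ωB97M-V/def2-TZVP//B3LYP-D3(BJ)/def2-SVP in the gas phase lies 11.9 kcal/mol over the calculated value.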